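What happens along the path of the reaction `C[N:5]=[N+:3]=[N-:7].CC(C)(C)C[C:6]#[CH:9]>>CC(C)(C)C[c:6]1[n:5](C)[n:3][n:7][cH:9]1`, and how high is its barrier?

Two bonds have to be made, N5-C6 and N7-C9, and in the drawing no bond is broken outright. As drawn, from left to right, this step is a 1,3-dipolar cycloaddition of an azide to an alkyne. In the azide `C[N:5]=[N+:3]=[N-:7]`, N5 carries the methyl group and is joined to N3, and N3 is joined to N7; N3 bears the formal positive charge and N7 the formal negative charge. N3 stands between N5 and N7, so the two atoms that must bond to the alkyne lie at the two ends of the chain of three nitrogens. In the alkyne `CC(C)(C)C[C:6]#[CH:9]`, C6 carries a methylene group that leads on to a tert-butyl group, and C9 carries the hydrogen. C6 and C9 are the two ends of the triple bond, and each takes one new partner: C6 takes N5, C9 takes N7. The product `CC(C)(C)C[c:6]1[n:5](C)[n:3][n:7][cH:9]1` holds a ring of five atoms, N5, N3, N7, C9 and C6, with no formal charge on any of them. The drawing joins N5 to C6, so the methyl group and the methylene group stand on neighbouring ring atoms. The links N5-N3, N3-N7 and C6-C9 stay in that ring as ring bonds.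

Throughout this answer, unless something else is named, an energy here is an electronic energy at B3LYP-D3(BJ)/def2-SVP in the gas phase and a barrier is counted from the complex of the two partners. Likewise, bond orders are Wiberg bond orders in the IAO basis.

Along the path, the pairs to watch are N5 with C6 and N7 with C9. 3% of the way along the stretch of the path in which the bonds change, the electronic energy at B3LYP-D3(BJ)/def2-SVP in the gas phase lies 14.5 kcal/mol above the complex of the two partners; N5-C6 measures 2.47 Å (bond order 0.07), N7-C9 measures 2.49 Å (0.08).

Where does the transition state lie? The transition state comes at 31% of the stretch of the path in which the bonds change. How high does it stand? The calculation gives a barrier that comes to 20.7 kcal/mol above the complex of the two partners, in electronic energy at B3LYP-D3(BJ)/def2-SVP in the gas phase. Beside it stands a barrier that comes to 25.1 kcal/mol above the complex of the two partners, in electronic energy at ωB97M-V/def2-TZVP//B3LYP-D3(BJ)/def2-SVP in the gas phase. Is this transition state early or late? Early or late is judged here by the bond orders: on average the two forming bonds have come 22% of their way at the transition state (early under 40%, late over 60%), which makes it early; the place on the way, in per cent of the stretch, is a second measure. The path runs in one stage.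

The pairs N5 with C6 and N7 with C9 are the ones to read again. 97% of the way along the stretch of the path in which the bonds change, the electronic energy at B3LYP-D3(BJ)/def2-SVP in the gas phase lies 48.8 kcal/mol below the complex of the two partners; N5-C6 measures 1.50 Å (bond order 1.14), N7-C9 measures 1.40 Å (1.28). The path goes on beyond the point at 97% of that stretch: the energy there is still 17.6 kcal/mol above the minimum at the product end of the path. The step has a -66.4 kcal/mol reaction energy between the minima at the two ends of the path, in electronic energy at B3LYP-D3(BJ)/def2-SVP in the gas phase.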